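How high is the barrier here? Turn to the drawing before you reach for any figure. `CS(=O)(=O)c1ccc(N2CCc3c2ncnc3[O:1][CH:2]2[CH2:5][CH2:7][N:9]([C:8]3=[N:3]CCCN3)[CH2:4][CH2:6]2)c(F)c1` Follow the ring from C2 through C5 and C7 to N9, then back through C4 and C6. The motion is a piperidine ring leaving its chair. O1 ties C2 to a fused pyrimidine system with a fluorinated aryl sulfone at its far end, while N9 holds C8, the central carbon of a cyclic guanidine. In the chair, C8 on N9 is equatorial and O1 on C2 is equatorial. Both energies and geometries come from a neural network potential, OrbMol v2. The two minima are a chair and a twist-boat.

The forecaster began from the familiar chair to twist-boat change of a cyclohexane-like frame and took that carbocycle as the baseline. It reasoned that C8 drew the electrons of N9 into the guanidine unit, leaving N9 close to flat, with less torsional strain around C7-N9 and C4-N9 and a ring already partly flattened at that end. The passage over the top therefore looked somewhat cheaper than in the carbocycle, and the shorter carbon-nitrogen bonds seemed to offset this only slightly. O1 was judged to add little strain, as it could take a pseudo-equatorial place in the twist-boat while its bulky heteroaryl group rotated away. Easing of strain between the guanidine unit and C7 and C4, and a hydrogen on nitrogen leaning across toward O1 in the gas phase, might stabilise the end point a little, though the forecaster did not count on much. It settled on a barrier slightly under the carbocycle value and an end point moderately above the start.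

What did the calculation give? Numbers mean gas-phase electronic energy, measured from the starting minimum. You find a climb of 10.9 kcal/mol to the saddle point. The path started from one initial conformer. And the end point? The second minimum sits 5.8 kcal/mol above the first. From there the surface offers a return barrier of 5.1 kcal/mol. How puckered is the saddle? The ring's puckering amplitude reads 0.58 Å at the saddle point, against 0.58 Å in the chair and 0.75 Å in the twist-boat. What happens at N9? The departure from flat about N9-C8 is about 55° at the saddle point. The potential aims to copy ωB97M-V/def2-TZVPD. How did the forecast fare? On the barrier the forecaster said 9.5 kcal/mol, which is 1.4 kcal/mol too low. On end minus start the forecaster said 4.6 kcal/mol, which is 1.2 kcal/mol too low. Keep one boundary in view as you read these figures. The step stops before the other chair, which was not calculated.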